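`C1COC([CH2:5][OH:6])O1.C1CC1[CH:2]=[O:4]>>C1COC([CH:5]=[O:6])O1.C1CC1[CH2:2][OH:4]`

`FC(F)[CH2:5][OH:6].C1CC1[CH:2]=[O:4]>>FC(F)[CH:5]=[O:6].C1CC1[CH2:2][OH:4]`

Taken from left to right as drawn, the one reaction is an uncatalysed transfer of two hydrogens from an alcohol to a carbonyl group and so is the other.

Swap one group and you have the other reaction: where the 1,3-dioxolan-2-yl member carries a five-membered ring with two oxygens, joined through the ring carbon between those oxygens, the difluoromethyl member carries a single carbon bearing two fluorines and one hydrogen. The left-hand side of each reaction holds two molecules: a primary alcohol, with its hydroxyl group O6-H6 on C5, and an aldehyde with a cyclopropyl ring on its carbonyl carbon C2. The right-hand side also holds two molecules: an aldehyde with its carbonyl carbon at C5, and a primary alcohol with its hydroxyl oxygen O4 on C2. Two bonds stand on the right-hand side that the left-hand side lacks: H5-C2 and H6-O4. Two bonds of the left-hand side are gone: H5-C5 and O6-H6. C5-O6 rises to a double bond, and C2-O4 drops to a single bond. The changed group sits on C5 on each side, right on an atom whose bonds change: on the alcohol carbon at the left, on the carbonyl carbon at the right. On both sides it stands in the other molecule from C2 and O4.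

Either member's reaction energy is a difference between the separate, relaxed molecules of the two sides: right-hand side less left-hand side; in the solvent model no structure is relaxed again: reactants and products stand as optimised in the gas phase; neither the kind of energy nor the level changes: each number is an electronic reaction energy at B3LYP-D3(BJ)/def2-SVP; two reaction energies within 1.0 kcal/mol of each other are too close to call; otherwise the more negative one is named as the lower. The reaction energies in the gas phase are 9.7 kcal/mol (the 1,3-dioxolan-2-yl member) and 11.9 kcal/mol (the difluoromethyl member), so that the 1,3-dioxolan-2-yl member lies 2.2 kcal/mol lower. In a conductor-like polarizable continuum model of toluene the 1,3-dioxolan-2-yl member shows a reaction energy of 9.5 kcal/mol, the difluoromethyl member one of 12.3 kcal/mol; the two differ by 2.8 kcal/mol, with the 1,3-dioxolan-2-yl member the lower. The difluoromethyl member's reaction energy less the 1,3-dioxolan-2-yl member's equals the energy of an exchange on paper, in which the difluoromethyl member's reaction runs forwards and the 1,3-dioxolan-2-yl member's backwards. From the gas phase to the conductor-like model of toluene, -0.2 kcal/mol is the shift of the 1,3-dioxolan-2-yl member's reaction energy and +0.4 kcal/mol that of the difluoromethyl member's; with its sign, the difference is +2.2 kcal/mol before and +2.8 kcal/mol after the change, 0.6 kcal/mol apart. In this class, where 242 pairs of 215 reactions are counted, 0.3 kcal/mol is the median size of a difference's change, 0.5 kcal/mol that of a reaction energy's shift; in eight pairs out of ten the change is 0.6 kcal/mol or less; for the 153 pairs that can be ranked in the gas phase, the ranking in the conductor-like model of toluene is the same in 146, reversed in none and too close to call in 7; that count includes this pair. If the pair is a new one of this class, carry the difference in the gas phase over unchanged; eight times out of ten the difference in the conductor-like model of toluene lies within 0.6 kcal/mol of that; the ranking is kept in 146 of 153 ranked pairs; one reaction energy alone shifts by 0.5 kcal/mol in the median, more than the 0.3 kcal/mol of a difference but short of double; what is measured is the change of medium, not the error of the continuum model. The rule, applied to this pair, misses by 0.6 kcal/mol, within the 0.6 kcal/mol allowed; in the gas phase as in the conductor-like model of toluene, the lower reaction energy belongs to the 1,3-dioxolan-2-yl member.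

How often such an estimate holds was counted on some computed cases of the class; for further cases it may hold less often.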